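What sits on the reacting atoms? The step as drawn is `CC[N:5]=[N+:1]=[N-:7].N#CC[C:4]1=[CH:9]CCCC1>>CC[N:5]1[N:1]=[N:7][C@@H:9]2CCCC[C@:4]12CC#N`. N5 carries the ethyl group, N1 stands in the middle of the azide, and N7 is its terminal atom. C4 belongs to the six-membered ring and bears the cyanomethyl group; C9, the other end of the double bond, bears one hydrogen. As drawn, from left to right, this step is a 1,3-dipolar cycloaddition of an azide to an alkene. Two bonds form, N5-C4 and N7-C9, and a ring of five atoms closes onto the six-membered ring. N5-N1 drops to a single bond, and C4-C9 drops to a single bond.

What should such a step cost? The forecaster reasoned that the substituents at C4 would raise the barrier above that of a monosubstituted alkene. It thought that the cyanomethyl group would do nothing much to activate the double bond with a methylene in between. The azide was thought to be an ordinary dipole. And what should the step release? The forecaster reasoned that the two new carbon-nitrogen bonds would outweigh the lost pi bonding. It thought that the weak nitrogen-nitrogen single bond and the fused ring and the new quaternary carbon would temper that gain.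

Those are arguments, and a number has to answer them. What is being counted has to be fixed first: here the level is ωB97M-V/def2-TZVP//B3LYP-D3(BJ)/def2-SVP in the gas phase, energies are told in electronic energy and a barrier is measured from the separated molecules, save where something else is named. The calculation gives a barrier of 20.4 kcal/mol above the separated molecules, in electronic energy at ωB97M-V/def2-TZVP//B3LYP-D3(BJ)/def2-SVP in the gas phase. The blind forecast of 25.0 kcal/mol for the barrier in electronic energy above the separated molecules at ωB97M-V/def2-TZVP//B3LYP-D3(BJ)/def2-SVP in the gas phase was 4.6 kcal/mol too high.

Is that bare figure the whole answer? Ask about the zero-point energy, and the step has a barrier of 21.4 kcal/mol above the separated molecules, in electronic energy with zero-point energy at ωB97M-V/def2-TZVP//B3LYP-D3(BJ)/def2-SVP in the gas phase. And the enthalpy? Here the step has a barrier of 20.9 kcal/mol above the separated molecules, in enthalpy at ωB97M-V/def2-TZVP//B3LYP-D3(BJ)/def2-SVP in the gas phase. Free energy is the next test, and its harmonic form brings a barrier of 34.7 kcal/mol above the separated molecules, in free energy (harmonic, 1 atm) at ωB97M-V/def2-TZVP//B3LYP-D3(BJ)/def2-SVP in the gas phase. The treatment of the low modes is a choice as well, and it brings a barrier of 35.2 kcal/mol above the separated molecules, in free energy (low modes after Grimme, 1 atm) at ωB97M-V/def2-TZVP//B3LYP-D3(BJ)/def2-SVP in the gas phase. The standard state says at what concentration or pressure each molecule is taken to stand when its free energy is counted. With that choice changed, the calculation has a barrier of 32.8 kcal/mol above the separated molecules, in free energy (harmonic, 1 M) at ωB97M-V/def2-TZVP//B3LYP-D3(BJ)/def2-SVP in the gas phase. The low-mode treatment then brings a barrier of 33.4 kcal/mol above the separated molecules, in free energy (low modes after Grimme, 1 M) at ωB97M-V/def2-TZVP//B3LYP-D3(BJ)/def2-SVP in the gas phase.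

Where does the count begin? Two partners offer two starting points: the separated molecules or the complex that they form. From the complex, the calculation has a barrier of 27.1 kcal/mol above the complex of the two partners, in electronic energy at ωB97M-V/def2-TZVP//B3LYP-D3(BJ)/def2-SVP in the gas phase. The same start brings a barrier of 29.5 kcal/mol above the complex of the two partners, in free energy (harmonic, 1 M) at ωB97M-V/def2-TZVP//B3LYP-D3(BJ)/def2-SVP in the gas phase.

Where does the step lead? The path has a reaction energy of -24.4 kcal/mol between the minima at the two ends of the path, in electronic energy at ωB97M-V/def2-TZVP//B3LYP-D3(BJ)/def2-SVP in the gas phase. It also has a reaction energy of -18.7 kcal/mol between the minima at the two ends of the path, in electronic energy at B3LYP-D3(BJ)/def2-SVP in the gas phase. The two sides have a reaction energy of -31.0 kcal/mol between the separate, relaxed molecules of the two sides, in electronic energy at ωB97M-V/def2-TZVP//B3LYP-D3(BJ)/def2-SVP in the gas phase. The blind forecast of -24.0 kcal/mol for the reaction energy in electronic energy between the separate, relaxed molecules of the two sides at ωB97M-V/def2-TZVP//B3LYP-D3(BJ)/def2-SVP in the gas phase was 7.0 kcal/mol too high.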